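Which bonds have to be made and broken in `CC(=O)/[CH:3]=[N+:1](/C)[O-:7].C[C:8](C)=[S:6]>>CC(=O)[C@H:3]1[N:1](C)[O:7][C:8](C)(C)[S:6]1`, where does this step stand in its class, and what margin belongs on a further step of that class?

As drawn, from left to right, this step is a 1,3-dipolar cycloaddition of a nitrone to a thiocarbonyl group.

C3-S6 forms and O7-C8 forms. C3-N1 drops to a single bond, and S6-C8 drops to a single bond; each of these two atom pairs stays joined, and no bond breaks. On the left stand two molecules. The nitrone is an open chain: C3 carries one hydrogen and an acetyl group and is double-bonded to N1, while N1 carries a methyl group and O7. The formal positive charge sits on N1 and the formal negative charge on O7. In the other reactant, a thiocarbonyl compound, C8 carries two methyl groups and is double-bonded to S6. On the right stands one neutral molecule, built on a saturated five-membered ring that holds C3, N1, O7, C8 and S6. The formal charges of the nitrone are gone. C3 now bears four different substituents, namely hydrogen, the acetyl group, N1 and S6, and it is drawn as a stereocentre with a defined configuration. C8 bears two identical methyl groups beside O7 and S6, and it is drawn as no stereocentre.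

The energies are electronic, in the gas phase; both levels are run on one set of geometries, from B3LYP-D3(BJ)/def2-SVP; reaction energies are differences between the separate, relaxed molecules of the two sides.

From B3LYP/def2-SVP to B3LYP-D3(BJ)/def2-SVP this step's reaction energy goes from -14.6 kcal/mol to -23.2 kcal/mol, a shift of -8.6 kcal/mol.

Among the 40 steps counted for this class, the median shift is -7.9 kcal/mol, with eight of ten between -9.8 kcal/mol and -6.5 kcal/mol; among those counted, this step lies inside that span.

For a further step in this class, its reaction energy at B3LYP/def2-SVP less 7.9 kcal/mol stands for the one at B3LYP-D3(BJ)/def2-SVP; 1.9 kcal/mol is the margin, as far as that span reaches from the median; it is the shift's spread that the margin measures: how near either level comes to the true value is another matter.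

Applied to this step, the rule turns -14.6 kcal/mol into -22.5 kcal/mol (less 7.9 kcal/mol), where B3LYP-D3(BJ)/def2-SVP gives -23.2 kcal/mol, a gap of 0.7 kcal/mol, inside the margin.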